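`C[C@@H:1]1[CH:6]=[C:3](C2OCCO2)[CH2:7][S:8]1(=O)=O`

What sits at the reacting atoms as drawn? A methyl group stands on C1, which is bonded to S8, and a dioxolane ring stands on C3. C7 is a methylene carbon bonded to S8, and S8 carries two oxygen atoms. The central ring of the reactant has five atoms.

The step in question is `C[C@@H:1]1[CH:6]=[C:3](C2OCCO2)[CH2:7][S:8]1(=O)=O>>C/[CH:1]=[CH:6]\[C:3](C1OCCO1)=[CH2:7].O=[S:8]=O`. As drawn, from left to right, this step is a cheletropic loss of sulfur dioxide from a 3-sulfolene to a diene. As drawn, C1-S8 and C7-S8 break. C1-C6 and C3-C7 rise to a double bond, and C6-C3 drops to a single bond.

What might one ask of the energies before any number is in hand? The forecaster reasoned that both carbon-sulfur bonds were weak. It thought sulfur dioxide a very stable small molecule and expected the diene to gain conjugation. The forecaster judged that the new pi bond and the conjugation would roughly pay for the two lost bonds. It expected the electronic energy of the step to be near thermoneutral and slightly uphill. The forecaster reasoned that the methyl group on C1 would weaken that carbon-sulfur bond and take a little off the barrier. The dioxolane ring on C3 was expected to add little.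

How high, then, does the saddle point stand? What follows is electronic energy at ωB97M-V/def2-TZVP on geometries from B3LYP-D3(BJ)/def2-SVP in the gas phase wherever nothing else is named, with each barrier counted from the reactant at its lowest located minimum. The calculation finds a barrier of 36.8 kcal/mol in electronic energy above the reactant at its lowest located minimum at ωB97M-V/def2-TZVP//B3LYP-D3(BJ)/def2-SVP in the gas phase. On the height of the climb, the blind forecast of 32.0 kcal/mol for the barrier in electronic energy above the reactant at its lowest located minimum at ωB97M-V/def2-TZVP//B3LYP-D3(BJ)/def2-SVP in the gas phase lies 4.8 kcal/mol under the calculated value.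

A careful reader next asks whether the count moves with its zero. The path has a starting point of its own, and it yields a barrier of 36.5 kcal/mol in electronic energy above the minimum at the reactant end of the path at ωB97M-V/def2-TZVP//B3LYP-D3(BJ)/def2-SVP in the gas phase.

What do other levels give? On the geometries optimised at B3LYP-D3(BJ)/def2-SVP, the saddle point's and those of the minima on both sides, the barrier in electronic energy above the reactant at its lowest located minimum in the gas phase comes to 21.0 kcal/mol at B3LYP-D3(BJ)/def2-SVP, 30.2 kcal/mol at M06-2X/6-311+G(d,p), 34.1 kcal/mol at M06-2X/def2-TZVP, 35.4 kcal/mol at PBE0-D3(BJ)/def2-TZVP and 36.8 kcal/mol at ωB97M-V/def2-TZVP. How far does each one stand from the level of the geometry? To begin with, set against B3LYP-D3(BJ)/def2-SVP, M06-2X/6-311+G(d,p)//B3LYP-D3(BJ)/def2-SVP raises the barrier, counted from the reactant at its lowest located minimum, by 9.2 kcal/mol, both in electronic energy in the gas phase. Next, set against B3LYP-D3(BJ)/def2-SVP, M06-2X/def2-TZVP//B3LYP-D3(BJ)/def2-SVP raises the barrier, counted from the reactant at its lowest located minimum, by 13.1 kcal/mol, both in electronic energy in the gas phase. Finally, set against B3LYP-D3(BJ)/def2-SVP, PBE0-D3(BJ)/def2-TZVP//B3LYP-D3(BJ)/def2-SVP raises the barrier, counted from the reactant at its lowest located minimum, by 14.3 kcal/mol, both in electronic energy in the gas phase.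

One question remains: where does the step lead? The step comes with a reaction energy in electronic energy between the minima at the two ends of the path at B3LYP-D3(BJ)/def2-SVP in the gas phase that comes to 1.5 kcal/mol. The path carries a reaction energy in electronic energy between the minima at the two ends of the path at ωB97M-V/def2-TZVP//B3LYP-D3(BJ)/def2-SVP in the gas phase that comes to 14.7 kcal/mol. Last stands a reaction energy in electronic energy between the separate, relaxed molecules of the two sides at ωB97M-V/def2-TZVP//B3LYP-D3(BJ)/def2-SVP in the gas phase that comes to 22.5 kcal/mol. The blind forecast of 3.0 kcal/mol for the reaction energy in electronic energy between the separate, relaxed molecules of the two sides at ωB97M-V/def2-TZVP//B3LYP-D3(BJ)/def2-SVP in the gas phase lies 19.5 kcal/mol under the calculated value.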